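The forecaster saw the drawn structures, the bonds that change, the level and the medium. It saw no number of the calculation. The step as drawn is `CO[C:7](=O)[C@:8]1(C)[CH:6]=[CH:9][C:3](OC(C)C)=[CH:1]1>>CO[C:7](=O)[C@@H:1]1[C:8](C)=[CH:6][CH:9]=[C:3]1OC(C)C`. As drawn, from left to right, this step is a [1,5]-sigmatropic shift of an acyl group around a cyclopentadiene ring. The reactant holds a five-membered carbon ring. Going round it, C8 is joined to C6, C6 to C9, C9 to C3, C3 to C1 and C1 back to C8. Double bonds are drawn between C6 and C9 and between C3 and C1. C8 bears a methyl group and the ester group, whose carbonyl carbon is C7, and C3 bears an isopropoxy group. C8 and C1 are neighbours in the ring, so the ester carbon moves to the adjacent ring atom. In the product C7 is bonded to C1, which carries a hydrogen, while the methyl group stays on C8 and the isopropoxy group stays on C3. C7-C1 forms and C7-C8 breaks. C8-C6 and C3-C9 rise to double bonds, and C1-C3 and C9-C6 drop to single bonds.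

The forecaster reasoned that the ester group should migrate readily because its carbonyl pi system could accept electron density from the ring. The forecaster expected the isopropoxy group on C3 to enrich the ring where negative character would develop, and so to bring the barrier down further, a mistaken argument, since a pi donor stabilises developing positive character, not negative. The forecaster judged the product to be the more stable end because the quaternary C8 would become a double-bond carbon. It also thought that the methyl and isopropoxy groups would benefit from ending up on double bonds, a mistaken reason in the case of the isopropoxy group, which is already on one in the reactant. The forecaster concluded that the step should be exothermic and that the transition state should therefore come early. An early saddle point would leave C7-C8 stretched only moderately and C7-C1 still rather long.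

The calculation locates a saddle point with a single imaginary frequency of 609i cm-1, and the path runs in one stage. The geometry comes next, beginning with the bond that must break. The optimised reactant has a C7-C8 distance of 1.53 Å at the reactant end of the path. At the top of the path the structure shows a C7-C8 distance of 1.81 Å at the transition state. The forecast of 2.05 Å for C7-C8 was 0.24 Å too long. The other partner of C7 is the ring carbon that receives it, and the same structure has a C7-C1 distance of 1.80 Å. The forecast of 2.30 Å for C7-C1 was 0.50 Å too long. The new bond settles at a C7-C1 distance of 1.52 Å at the product end of the path.

Distances alone leave open how much bonding each contact retains, and bond orders address that question. The charges are IAO charges and the bond orders are of Wiberg's kind, in the IAO basis, at B3LYP-D3(BJ)/def2-SVP. The saddle point carries a C7-C1 bond order of 0.49 at the transition state and a C7-C8 bond order of 0.50. In the ring the same structure has a C8-C6 bond order of 1.28 and a C3-C9 bond order of 1.34. Next to these stand a C1-C3 bond order of 1.27 and a C9-C6 bond order of 1.48. Measured against the two ends of the path, C7-C1 has covered 51% of the way to its product bond order, and C7-C8 has covered 47% of the way to its product bond order. On average the two forming and breaking bonds stand at 49% of their change in bond order. The motion across the saddle point can be divided as well: C7-C1 makes up 52% of the stretching of the two forming and breaking bonds in the imaginary mode, and C7-C8 makes up 48% of the stretching of the two forming and breaking bonds in the imaginary mode. The optimised structure has a synchronicity of 0.95 at the transition state, and C7-C1 and C7-C8 are about equally far along at the transition state. As for the position of the saddle point on the path, the blind forecast that the transition state would be early does not hold: the saddle point is central.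

The energies remain. Barriers are counted from the minimum at the reactant end of the path; unless something else is named they are given in electronic energy, in the gas phase, at ωB97M-V/def2-TZVP//B3LYP-D3(BJ)/def2-SVP. Between the two ends, the calculation arrives at a -4.8 kcal/mol reaction energy in electronic energy between the minima at the two ends of the path at ωB97M-V/def2-TZVP//B3LYP-D3(BJ)/def2-SVP in the gas phase. The climb can also be placed in a continuum medium. Going from the gas phase to the SMD (solvation model based on density) continuum model of toluene at B3LYP-D3(BJ)/def2-SVP, in electronic energy, moves the barrier, counted from the reactant at its lowest located minimum, by 0.1 kcal/mol, which counts as about the same. The polar case reads alike: going from the gas phase to the SMD (solvation model based on density) continuum model of acetonitrile at B3LYP-D3(BJ)/def2-SVP, in electronic energy, moves the barrier, counted from the reactant at its lowest located minimum, by 0.2 kcal/mol, which counts as about the same. Several methods can then be applied to the same optimised structures. The barrier in electronic energy above the minimum at the reactant end of the path in the gas phase, always with the saddle point and the minima on both sides as optimised at B3LYP-D3(BJ)/def2-SVP, comes to 26.3 kcal/mol at B3LYP-D3(BJ)/def2-SVP, 26.7 kcal/mol at B3LYP/6-31G(d), 28.3 kcal/mol at M06-2X/6-311+G(d,p), 29.1 kcal/mol at ωB97X-D/6-311+G(d,p) and 29.9 kcal/mol at ωB97M-V/def2-TZVP. The blind forecast of 24.0 kcal/mol for the barrier in electronic energy above the minimum at the reactant end of the path at ωB97M-V/def2-TZVP//B3LYP-D3(BJ)/def2-SVP in the gas phase was 5.9 kcal/mol too low.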